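What can be read off the drawing before any number is asked for? The reactant `[CH2:7]=[CH:8][CH2:2][O:11][c:3]1cc[cH:5][c:4](-c2cccnc2)[cH:10]1` is an allyl aryl ether. O11 hangs on ring carbon C3 and carries the allyl chain C2, C8, C7. Next to C3 in the ring stands C10, which bears a hydrogen, and next to C10 stands C4, which carries the pyridyl ring. In the product `[CH2:2]=[CH:8][CH2:7][C@H:10]1[C:3](=[O:11])C=C[CH:5]=[C:4]1c1cccnc1` the allyl chain sits on C10 and the oxygen belongs to a ketone. So C10-C7 forms and O11-C2 breaks. Within the chain, C2-C8 rises to a double bond and C8-C7 drops to a single bond, and C3-O11 rises to a double bond. The six atoms C2, C8, C7, C10, C3 and O11 make up the ring of the transition state, and its shape is a boat.

What would somebody say who had only these structures? The forecaster reasoned that the benzene ring must give up its special stability on the way, which should raise the barrier. It also expected the boat shape to add a penalty, and it thought that the pyridyl group on C4 would give no help to the new bond at C10. On the sequence, the forecaster argued that cleaving the weak allylic ether bond should be easier than disturbing the ring, so O11-C2 would change ahead of C10-C7. The forecaster judged the dienone to be no strongly stabilised product, so the saddle point should lie midway. It pictured a single pericyclic shift that would pass no resting place.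

Before any of this can be tested, two conventions have to be known. For the energies, the level is B3LYP-D3(BJ)/def2-SVP in the gas phase and the energies are given in electronic energy, unless something else is named; a barrier is counted from the minimum at the reactant end of the path. For the bonds, charges are IAO charges and bond orders are Wiberg bond orders in the IAO basis.

Where do the atoms stand at the reactant end of the stretch? The thing to look at is the distance from C7 to C10 and the state of the ether bond: at 4% of the stretch of the path in which the bonds change the electronic energy at B3LYP-D3(BJ)/def2-SVP in the gas phase is 17.0 kcal/mol above the minimum at the reactant end of the path, with C10-C7 at 2.66 Å (bond order 0.03), O11-C2 at 1.55 Å (0.84).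

How high is the top? The path itself shows a barrier in electronic energy above the minimum at the reactant end of the path at B3LYP-D3(BJ)/def2-SVP in the gas phase that comes to 37.0 kcal/mol. A second functional on the same geometries returns a barrier in electronic energy above the minimum at the reactant end of the path at ωB97M-V/def2-TZVP//B3LYP-D3(BJ)/def2-SVP in the gas phase that comes to 44.2 kcal/mol. On the height, then: the blind forecast of 36.0 kcal/mol for the barrier in electronic energy above the minimum at the reactant end of the path at B3LYP-D3(BJ)/def2-SVP in the gas phase lies 1.0 kcal/mol under the calculated value and counts as a hit.

Where along the stretch does that top lie? The transition state comes at 55% of the stretch of the path in which the bonds change. As to its position, the blind forecast that the transition state would be central holds: judged by how far the bond changes have come, the transition state is central.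

Which of the two bonds is further along there? At the transition state, C10-C7 is less advanced than O11-C2. The same question can be put to the whole path by asking where each bond passes its midpoint: O11-C2 reaches half of its change at 37% of the stretch of the path in which the bonds change, and C10-C7 reaches half of its change at 64% of that stretch. Turning to the sequence: the blind forecast that O11-C2 would change before C10-C7 along the path holds: along the path C10-C7 lags behind O11-C2.

What remains to be seen is the product end, where the carbon-carbon contact and the old ether distance are again the things to inspect: at 98% of the stretch of the path in which the bonds change the electronic energy at B3LYP-D3(BJ)/def2-SVP in the gas phase is 22.9 kcal/mol above the minimum at the reactant end of the path, with C10-C7 at 1.69 Å (bond order 0.86), O11-C2 at 2.54 Å (0.03).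

Is there any pause between the two bond changes? The blind forecast that the path would run in one stage holds: along the path the bonds change in one stage.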